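`F[C:7]([CH:9]=[CH2:4])=[CH2:8].O=C1C=C(Cl)C(=O)[CH:2]=[CH:3]1>>O=C1C=C(Cl)C(=O)[C@@H:2]2[CH2:4][CH:9]=[C:7](F)[CH2:8][C@H:3]12`

`Br[C:7]([CH:9]=[CH2:4])=[CH2:8].O=C1C=C(Cl)C(=O)[CH:2]=[CH:3]1>>O=C1C=C(Cl)C(=O)[C@H:2]2[CH2:4][CH:9]=[C:7](Br)[CH2:8][C@@H:3]12`

Taken from left to right as drawn, the one reaction is a Diels-Alder reaction and so is the other.

The single change between the two structures is the group on C7: the fluoro member carries fluorine there and the bromo member carries bromine. The left-hand side of each reaction holds two molecules. One is a chain of four carbons, with double bonds at C7-C8 and C4-C9 and a single bond at C9-C7. The other is a six-membered ring with two carbonyl groups, one chlorine and a double bond at C2-C3. The right-hand side holds one molecule of two six-membered rings that share C2-C3. The new ring runs through C2, C4, C9, C7, C8 and C3. In both reactions C4-C2 forms and C8-C3 forms. C4-C9, C7-C8 and C2-C3 each drop to a single bond, and C9-C7 rises to a double bond. On the left-hand side the changed group sits on C7, an atom whose bonds change, next to C8, which takes one of the new bonds. On the right-hand side it sits on C7 as one end of the double bond C9-C7, with C8 next to it, now bonded to C3.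

Two reaction energies within 1.0 kcal/mol of each other are too close to call; otherwise the more negative one is named as the lower; neither kind of energy has structures of its own: structures and harmonic frequencies are those of B3LYP-D3(BJ)/def2-SVP; either member's reaction energy is a difference between the separate, relaxed molecules of the two sides: right-hand side less left-hand side; the reaction energies compared come from the single level B3LYP-D3(BJ)/def2-SVP, for the gas phase; in the free energies the temperature is 298.15 K and each molecule is an ideal gas at 1 atm; two molecules end as one in both reactions: translation and rotation are given up for vibration, a loss of entropy that the free energy counts and the electronic energy does not.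

The fluoro member has a reaction energy of -43.5 kcal/mol in electronic energy, the bromo member one of -44.7 kcal/mol: a difference of 1.2 kcal/mol, and the bromo member lies lower.

For the reaction energy in free energy the calculation returns -24.7 kcal/mol for the fluoro member and -25.9 kcal/mol for the bromo member, so that the bromo member lies 1.2 kcal/mol lower.

Run the bromo member's reaction forwards and the fluoro member's backwards, on paper: the energy of that exchange is the bromo member's reaction energy less the fluoro member's.

The step from electronic energy to free energy changes the reaction energy of the fluoro member by +18.8 kcal/mol and that of the bromo member by +18.8 kcal/mol: the difference stays at -1.2 kcal/mol, the same to the tenth.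

Within the class (3,577 counted pairs from 3,821 reactions), one reaction energy shifts by 18.9 kcal/mol and a pair's difference by 0.4 kcal/mol (median sizes); in eight pairs out of ten the difference changes by 0.8 kcal/mol at most; a lower member can be named in electronic energy in 2,301 pairs: in free energy the same member is lower in 2,071, the other in none, and the call is too close in 230; this pair was itself counted.

If the pair is a new one of this class, carry the difference in electronic energy over unchanged; eight times out of ten the difference in free energy lies within 0.8 kcal/mol of that; of the 2,301 ranked pairs the ranking survives in 2,071; single reaction energies are shifted at least twice as much, 18.9 kcal/mol against 0.4 kcal/mol in the median; agreement between the two settings is counted; the accuracy of the harmonic treatment is a separate matter.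

In this pair the difference is the same to the tenth at both settings, within the rule's 0.8 kcal/mol; the ranking is the same both times: the bromo member lies lower in electronic energy and in free energy.

How often such an estimate holds was counted on some computed cases of the class; for further cases it may hold less often.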